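Read the groups on the reacting atoms in the reaction as drawn: `C[S@@:2](=[O:4])[S:8][CH2:7]c1c(F)c(F)c(F)c(F)c1F>>C[S:2][OH:4].Fc1c(F)c(F)c([CH:7]=[S:8])c(F)c1F`. The step drawn here, read from left to right, is a syn elimination of a thiosulfinate over five centres, giving a thiocarbonyl compound and a sulfenic acid. S2 carries a methyl group, a doubly bonded oxygen, O4, and a second sulfur, S8. The drawing fixes the configuration at S2. S8 has two neighbours, S2 and C7. C7 is a methylene carbon: it bears H7, another hydrogen and a benzene ring with fluorine on each of the five remaining ring carbons. Along the drawn chain, O4 stands at one end and H7 at the other, with S2, S8 and C7 between them. At the saddle point these reacting atoms form a ring of five atoms. The H7-C7 bond breaks and the H7-O4 bond forms. The S8-S2 bond breaks, and this cuts the molecule into two products. C7-S8 rises to a double bond, and S2-O4 drops to a single bond. New in the sulfenic acid `C[S:2][OH:4]` is the oxygen-hydrogen bond: S2 now bears a hydroxyl group through O4. New in the thiocarbonyl compound `Fc1c(F)c(F)c([CH:7]=[S:8])c(F)c1F` is the carbon-sulfur double bond: C7 now bears one hydrogen, the fluorinated ring and a terminal sulfur. Measured from the reactant at its lowest located minimum, the two barriers share one level, B3LYP-D3(BJ)/def2-SVP in the gas phase, which also gave geometries and harmonic frequencies; in this class one molecule passes through the saddle point. Zero-point energy is what a molecule's vibrations keep at absolute zero; a barrier takes in its change from starting point to saddle point. This step has an electronic barrier of 15.3 kcal/mol; with zero-point energy it stands at 11.8 kcal/mol: a correction of -3.5 kcal/mol. Among 32 steps of this class the correction runs from -3.7 kcal/mol to -3.3 kcal/mol in four cases of five, with -3.6 kcal/mol as its median; the step told here lies inside that range. On a further step of the class take 3.6 kcal/mol off the electronic barrier and keep a margin of 0.3 kcal/mol: that held in at least four of five counted steps. Here: 15.3 kcal/mol less 3.6 kcal/mol leaves 11.7 kcal/mol, against 11.8 kcal/mol computed: 0.1 kcal/mol apart, inside the margin. A basis as small as def2-SVP describes oxidised sulfur poorly. B3LYP-D3(BJ)/def2-SVP puts this step's electronic barrier too low: on the same geometries ωB97M-V/def2-TZVP gives 26.2 kcal/mol.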